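`[CH2:7]=[N+:8]=[N-:9].CCN(C)[C:4]#[N:2]`

The ring of five atoms in which the bonds change runs through C7, N8, N9, N2 and C4 in the reaction `[CH2:7]=[N+:8]=[N-:9].CCN(C)[C:4]#[N:2]>>CCN(C)[C:4]1=[N:2][N:9]=[N:8][CH2:7]1`. As drawn, from left to right, this step is a 1,3-dipolar cycloaddition of a diazo compound to a nitrile. C7 is the methylene end of the diazo unit and N9 is its terminal nitrogen. C4 is the carbon of the cyano group and also carries the amino nitrogen with its ethyl and methyl groups, while N2 is the cyano nitrogen. Two bonds form: C7-C4 and N9-N2. C7-N8 drops to a single bond, and the triple bond C4-N2 is drawn as a double bond in the product.

How high is the barrier of this step? From which starting point is it counted, and what becomes of the number when the level of theory or the surroundings change? To answer, energies are given in electronic energy at ωB97M-V/def2-TZVP//B3LYP-D3(BJ)/def2-SVP in the gas phase, unless something else is named, and a barrier is counted from the separated molecules. The calculation assigns this step a 21.1 kcal/mol barrier in electronic energy above the separated molecules at ωB97M-V/def2-TZVP//B3LYP-D3(BJ)/def2-SVP in the gas phase.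

The separated molecules are one possible zero. The complex of the two partners, the minimum at the reactant end of the path, is another. From the complex, the same saddle point has a 26.0 kcal/mol barrier in electronic energy above the complex of the two partners at ωB97M-V/def2-TZVP//B3LYP-D3(BJ)/def2-SVP in the gas phase. Counted from the complex of the two partners the barrier in electronic energy at B3LYP-D3(BJ)/def2-SVP in the gas phase is 7.0 kcal/mol higher than counted from the separated molecules. Keep basis-set superposition in mind: with a double-zeta basis, partners that sit close use each other's basis functions, so the complex and the saddle point both come out a few kcal/mol too low relative to the separated molecules.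

The next question keeps the structures in place and changes only the method applied to them. What does each method assign to the one saddle point? With the saddle point and the minima on both sides kept as optimised at B3LYP-D3(BJ)/def2-SVP, the barrier in electronic energy above the separated molecules in the gas phase comes to 18.1 kcal/mol at B3LYP-D3(BJ)/def2-SVP, 21.4 kcal/mol at B3LYP/6-31G(d), 21.1 kcal/mol at M06-2X/6-311+G(d,p), 21.0 kcal/mol at ωB97X-D/def2-SVP and 21.1 kcal/mol at ωB97M-V/def2-TZVP. Each of these values can then be set against the value from the method that produced the geometries. In the first comparison, going from B3LYP-D3(BJ)/def2-SVP to B3LYP/6-31G(d)//B3LYP-D3(BJ)/def2-SVP, in electronic energy in the gas phase, raises the barrier, counted from the separated molecules, by 3.3 kcal/mol. In the second comparison, going from B3LYP-D3(BJ)/def2-SVP to M06-2X/6-311+G(d,p)//B3LYP-D3(BJ)/def2-SVP, in electronic energy in the gas phase, raises the barrier, counted from the separated molecules, by 3.0 kcal/mol. In the third comparison, going from B3LYP-D3(BJ)/def2-SVP to ωB97X-D/def2-SVP//B3LYP-D3(BJ)/def2-SVP, in electronic energy in the gas phase, raises the barrier, counted from the separated molecules, by 2.9 kcal/mol.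

Last come the surroundings. How far does a continuum around the molecules move the barrier? With the first model, going from the gas phase to a conductor-like polarizable continuum model of acetonitrile at B3LYP-D3(BJ)/def2-SVP, in electronic energy, moves the barrier, counted from the separated molecules, by 0.1 kcal/mol, which counts as about the same. With a second model, going from the gas phase to the SMD (solvation model based on density) continuum model of acetonitrile at B3LYP-D3(BJ)/def2-SVP, in electronic energy, moves the barrier, counted from the separated molecules, by 0.1 kcal/mol, which counts as about the same. With a third model, going from the gas phase to a conductor-like polarizable continuum model of toluene at B3LYP-D3(BJ)/def2-SVP, in electronic energy, moves the barrier, counted from the separated molecules, by 0.1 kcal/mol, which counts as about the same.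

Where does the step lead? The path ends in the five-membered ring `CCN(C)[C:4]1=[N:2][N:9]=[N:8][CH2:7]1`, with C4 and N2 joined by a double bond and C7 as its methylene carbon. The step has a reaction energy in electronic energy between the minima at the two ends of the path at B3LYP-D3(BJ)/def2-SVP in the gas phase that comes to -17.5 kcal/mol. The step has a reaction energy in electronic energy between the minima at the two ends of the path at ωB97M-V/def2-TZVP//B3LYP-D3(BJ)/def2-SVP in the gas phase that comes to -22.0 kcal/mol.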